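Let's start where the forecaster started. The forecaster could see the two structures, the bonds that change, the level and the medium, but it could see no number of the calculation. So you should look at the same drawing, with nothing else beside it: `COc1cccc[n:7]1.C=CC[CH2:8][Cl:2]>>C=CC[CH2:8][n+:7]1ccccc1OC.[Cl-:2]`.

What can you read off it? N7 is a ring nitrogen, and the ring carbon next to it carries a methoxy group. C8 is the end methylene of a four-carbon chain, it holds Cl2, and the other end of that chain is a terminal alkene. N7-C8 forms, C8-Cl2 breaks, and chloride leaves as a separate ion, while the ring nitrogen ends up with a formal positive charge.

As drawn, from left to right, this step is a Menshutkin-type alkylation of an azine at nitrogen by an alkyl halide.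

Partner A is `COc1cccc[n:7]1`, which bears N7, and partner B is `C=CC[CH2:8][Cl:2]`, which bears Cl2 and C8.

What would you reason from there? The forecaster reasoned that the methoxy group beside N7 would hinder the approach to C8. It expected partner A to be a less effective nucleophile than the same ring without that group. It reasoned that this would push the barrier upward. The forecaster argued that the alkene of partner B should be too remote from C8 to help. It judged partner B to be an ordinary unactivated primary chloride. The forecaster pictured both bonds changing in near balance at the saddle point. The forecaster concluded that the transition state would be central, and it guessed one figure for the barrier and one for each of the two changing bonds.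

Now turn to the calculation, and begin with what its energies mean. The level is ωB97M-V/def2-TZVP//B3LYP-D3(BJ)/ma-def2-SVP (with p functions on hydrogen) in a conductor-like polarizable continuum model of acetonitrile and the energies are given in electronic energy, unless something else is named; a barrier is counted from the separated molecules; the geometries were optimised in that medium too.

What does the path look like? The path runs in one stage, through a saddle point with a single imaginary frequency of 420i cm-1. Inside that motion, N7-C8 makes up 47% of the stretching of the two forming and breaking bonds in the imaginary mode, and C8-Cl2 makes up 53% of the stretching of the two forming and breaking bonds in the imaginary mode.

How is the climb shared between the two partners? The 1.3 kcal/mol of electronic energy to distort partner A, the 22.7 kcal/mol of electronic energy to distort partner B and the electronic interaction energy of -9.8 kcal/mol between them add up to the barrier of 14.2 kcal/mol in electronic energy above the separated molecules at B3LYP-D3(BJ)/ma-def2-SVP (with p functions on hydrogen) in a conductor-like polarizable continuum model of acetonitrile.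

And the figure to carry forward for the climb? The calculation arrives at a 21.5 kcal/mol barrier in electronic energy above the separated molecules at ωB97M-V/def2-TZVP//B3LYP-D3(BJ)/ma-def2-SVP (with p functions on hydrogen) in a conductor-like polarizable continuum model of acetonitrile. The blind forecast of 25.5 kcal/mol for the barrier in electronic energy above the separated molecules at ωB97M-V/def2-TZVP//B3LYP-D3(BJ)/ma-def2-SVP (with p functions on hydrogen) in a conductor-like polarizable continuum model of acetonitrile came out 4.0 kcal/mol too high.

Where does the step end, once the ions are apart? Past the saddle point stands a -9.6 kcal/mol reaction energy in electronic energy between the separate, relaxed molecules of the two sides at ωB97M-V/def2-TZVP//B3LYP-D3(BJ)/ma-def2-SVP (with p functions on hydrogen) in a conductor-like polarizable continuum model of acetonitrile.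

Now you can go to the geometry, bond by bond. The bond that breaks starts from a C8-Cl2 distance of 1.84 Å at the reactant end of the path and arrives at a C8-Cl2 distance of 2.35 Å at the transition state. The forecast of 2.42 Å for C8-Cl2 came out 0.07 Å too long, which counts as a hit.

Then take the bond that forms. Its end point is an N7-C8 distance of 1.49 Å at the product end of the path, and the optimised saddle point has an N7-C8 distance of 2.24 Å at the transition state. The forecast of 2.08 Å for N7-C8 came out 0.16 Å too short.

What about the electrons? By bond order is meant the Wiberg bond order in the IAO basis, by charge the IAO charge, at B3LYP-D3(BJ)/ma-def2-SVP (with p functions on hydrogen).

Follow the charge on the atom that leaves: the calculation has -0.19 e on Cl2 at the reactant end of the path, and then -0.65 e on Cl2 at the transition state. On the attacking atom you find -0.35 e on N7 at the reactant end of the path, and then -0.24 e on N7 at the transition state. Between the two molecules, partner A has given up 0.22 e of charge at the transition state, and partner B has taken up 0.22 e of charge at the transition state.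

How far have the bonds come? The saddle point carries a bond order of 0.27 for N7-C8 at the transition state and a bond order of 0.47 for C8-Cl2. Measured along the whole step, N7-C8 has covered 29% of the way to its product bond order, and C8-Cl2 has covered 51% of the way to its product bond order. By this measure the two bonds are less in balance than the forecaster pictured, with the breaking of C8-Cl2 ahead. On average the two forming and breaking bonds stand at 40% of their change in bond order.

The blind forecast that the transition state would be central does not hold: this is an early transition state.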